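I begin with the drawing: `C[C:1](=[S:4])[O:9][c:7]1ccccc1Oc1ccccc1>>C[C:1]([S:4][c:7]1ccccc1Oc1ccccc1)=[O:9]`. C7 is a ring carbon of an aryl group. The ring carbon next to C7 carries a phenoxy group. O9 ties C7 to C1. C1 carries a methyl group and a double bond to S4. The step drawn here, read from left to right, is a 1,3 shift of an aryl group from oxygen to sulfur in O-aryl thiono compounds.

Now I list what has to change. C7-S4 forms. C7-O9 breaks. C1 keeps both of its links, to O9 and to S4. In the drawn product, O9-C1 rises to a double bond and C1-S4 drops to a single bond. The aryl group has to move from one end of that unit to the other.

That leaves me with open questions. How long are the two reacting bonds at the transition state? How far has each one come? Does the path stop at an intermediate? How high is the climb, and where does the step end?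

I take the geometry now. The optimised saddle point has C7-S4 at 2.28 Å and C7-O9 at 1.86 Å at the transition state. For scale, the path starts with a C7-O9 distance of 1.38 Å at the reactant end of the path and ends with a C7-S4 distance of 1.78 Å at the product end of the path.

Distances alone leave the progress open, so I turn to bonding. By bond order is meant the Wiberg bond order in the IAO basis, by charge the IAO charge, at B3LYP-D3(BJ)/def2-SVP. At the saddle point I find a bond order of 0.54 for C7-S4 at the transition state and a bond order of 0.44 for C7-O9. C7-S4 stands at 53% of its change in bond order, and C7-O9 stands at 54% of its change in bond order. Which bond has come further? At the transition state, C7-O9 and C7-S4 are about equally far along.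

What about the unit around C1? The calculation has a bond order of 1.47 for O9-C1 at the transition state and a bond order of 1.39 for C1-S4.

Where on the way from reactant to product am I? This is a central transition state. And the intermediate? The path runs in one stage.

Next I ask how the charge on the two heteroatoms moves. For sulfur I compare -0.13 e on S4 at the reactant end of the path with -0.01 e on S4 at the transition state. For oxygen I compare -0.28 e on O9 at the reactant end of the path with -0.35 e on O9 at the transition state.

Now the energy. Here the level is ωB97M-V/def2-TZVP//B3LYP-D3(BJ)/def2-SVP in the gas phase, energies are told in electronic energy with zero-point energy and a barrier is measured from the reactant at its lowest located minimum, save where something else is named. The climb to the saddle point comes out as a 42.4 kcal/mol barrier at ωB97M-V/def2-TZVP//B3LYP-D3(BJ)/def2-SVP in the gas phase, in electronic energy with zero-point energy, above the reactant at its lowest located minimum. The step ends with a -14.0 kcal/mol reaction energy at ωB97M-V/def2-TZVP//B3LYP-D3(BJ)/def2-SVP in the gas phase, in electronic energy with zero-point energy, between the reactant and the product, each at its lowest located minimum.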